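`CC(=O)[CH:3]=[N+:7]=[N-:5].CS(=O)(=O)/[N:8]=[CH:4]/C`

Take the groups on the reacting atoms as you find them drawn: an acetyl group and a hydrogen on C3, a methyl group and a hydrogen on C4, and a methanesulfonyl group on N8, all in this reaction: `CC(=O)[CH:3]=[N+:7]=[N-:5].CS(=O)(=O)/[N:8]=[CH:4]/C>>CC(=O)[C@@H:3]1[N:7]=[N:5][N:8](S(C)(=O)=O)[C@H:4]1C`.

The step drawn here, read from left to right, is a 1,3-dipolar cycloaddition of a diazo compound to an imine.

Now you read the two molecules on the left in turn. What does the diazo compound offer? C3 is doubly bonded to N7, which bears the formal plus charge, and N7 is doubly bonded to the end nitrogen N5, which bears the formal minus charge. The carbonyl carbon of the acetyl group stands right next to C3. And the imine? C4 is doubly bonded to N8, and N8 is attached through sulfur to its methanesulfonyl group, so a sulfur with two oxygens and a methyl group stands right next to that reacting nitrogen.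

Which bonds change? Two bonds form: C3-C4 joins the two carbons, and N5-N8 joins the end nitrogen of the diazo unit to the imine nitrogen. C3-N7 drops to a single bond, and so does C4-N8. N7 and N5 are joined by a double bond on both sides of the arrow as drawn, and on the right they carry no formal charge. In the transition state the carbonyl of the acetyl group is s-trans to the reacting C3-N7 double bond, and at that saddle point the reacting atoms form a ring of five atoms.

What is new in the product? It has a five-membered ring of C3, N7, N5, N8 and C4, and C3 and C4 are each drawn as stereocentres, with N8 now bonded to C4, N5 and sulfur.

Geometries from B3LYP-D3(BJ)/def2-SVP; on them electronic energies in the gas phase, barriers from the separated molecules.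

From M06-2X/def2-TZVP to ωB97M-V/def2-TZVP this step's barrier goes from 14.4 kcal/mol to 12.5 kcal/mol: by -1.9 kcal/mol.

That move has a median of -1.7 kcal/mol in its class (46 steps computed alike) and runs from -2.4 kcal/mol to -0.9 kcal/mol in eight of ten: this step lies inside that span.

The barrier at M06-2X/def2-TZVP with the class's median added came within 0.8 kcal/mol of the barrier at ωB97M-V/def2-TZVP in eight of ten or more of these steps: allow for as much on a next step of the class.

This step's own sum, 12.7 kcal/mol, misses its barrier at ωB97M-V/def2-TZVP by 0.2 kcal/mol: within the allowance; without the median added the miss is 1.9 kcal/mol; this step is itself among the 46 steps counted.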